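The forecaster pictured a dipole and an alkyne on seeing the two structures. The step as drawn is `c1ccc([C:9]#[N+:2][S-:4])cc1.Clc1ccc([C:6]#[CH:1])cc1>>Clc1ccc(-[c:6]2[c:9](-c3ccccc3)[n:2][s:4][cH:1]2)cc1`. The step drawn here, read from left to right, is a 1,3-dipolar cycloaddition of a nitrile sulfide to an alkyne. Partner A is `[S-:4][N+:2]#[C:9]c1ccccc1`, which bears N2, S4 and C9, and partner B is `[CH:1]#[C:6]c1ccc(Cl)cc1`, which bears C1 and C6.

In the drawing, C9 carries the phenyl group and is triply bonded to N2. N2 bears the formal positive charge and is joined to S4, which bears the formal negative charge. C6 carries the chlorophenyl ring, C1 carries the terminal hydrogen, and these two carbons share the triple bond. The new bonds are C9-C6 and S4-C1. Two bonds form. The product has a five-membered ring. That ring runs from S4 through N2 and C9 to C6 and C1, and back to S4.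

The forecaster reasoned that nitrile sulfides are high-energy, fleeting dipoles. It judged the alkyne to be only modestly activated. It reasoned that a soft, polarizable sulfur end weakly bound to nitrogen would keep the barrier down. The forecaster expected the step to release a great deal of energy. It reasoned that such a step should have an early transition state with both forming bonds still long. The forecaster argued that sulfur forms long bonds, so the sulfur-carbon distance should exceed the carbon-carbon distance. Its figures for both distances and for the barrier would rest on these thoughts.

The calculation starts from the shape of the reaction path. Here the path runs in one stage, and the saddle point on it has a single imaginary frequency of 393i cm-1. The distances are the next question. The carbon-carbon contact in the optimised saddle point comes to a C9-C6 distance of 2.41 Å at the transition state. The forecast of 2.28 Å for C9-C6 is 0.13 Å shorter than the calculated value and counts as a hit. At the sulfur end the same structure has an S4-C1 distance of 2.48 Å. The forecast of 2.48 Å for S4-C1 is exactly the calculated value and counts as a hit. The finished ring has a C9-C6 distance of 1.45 Å at the product end of the path and an S4-C1 distance of 1.72 Å. The motion across the saddle point can be split between the two contacts as well. C9-C6 makes up 72% of the stretching of the two forming bonds in the imaginary mode, and S4-C1 makes up 28% of the stretching of the two forming bonds in the imaginary mode.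

How far has the bonding changed at the saddle point? Charges are IAO charges and bond orders are Wiberg bond orders in the IAO basis, at B3LYP-D3(BJ)/def2-SVP. The two new contacts stand at a C9-C6 bond order of 0.21 at the transition state and an S4-C1 bond order of 0.33. Of the two triple bonds as drawn, the one in partner A has a C9-N2 bond order of 2.18, and the one in partner B has a C6-C1 bond order of 2.50. C9-C6 has covered 17% of the way to its product bond order, and S4-C1 has covered 27% of the way to its product bond order. The two forming bonds have made 22% of their change in bond order on average. The blind forecast that the transition state would be early holds: this is an early transition state.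

Charge moves between the partners on the way up. S4 carries -0.10 e on S4 at the reactant end of the path and 0.09 e on S4 at the transition state. C1 carries -0.20 e on C1 at the reactant end of the path and -0.21 e on C1 at the transition state. Counted over whole molecules, partner A has given up 0.12 e of charge at the transition state, and partner B has taken up 0.12 e of charge at the transition state.

Energies come next. Unless something else is named, an energy here is an electronic energy at ωB97M-V/def2-TZVP on geometries from B3LYP-D3(BJ)/def2-SVP in the gas phase and a barrier is counted from the separated molecules. The frontier orbitals offer the HOMO of partner A at -5.7 eV at B3LYP-D3(BJ)/def2-SVP and the LUMO of partner B at -1.3 eV at B3LYP-D3(BJ)/def2-SVP. The gap from the HOMO of partner A to the LUMO of partner B at B3LYP-D3(BJ)/def2-SVP, 4.4 eV, and the gap from the HOMO of partner B to the LUMO of partner A at B3LYP-D3(BJ)/def2-SVP, 4.6 eV, are about the same. For the whole step the calculation has a reaction energy of -85.1 kcal/mol at ωB97M-V/def2-TZVP//B3LYP-D3(BJ)/def2-SVP in the gas phase, in electronic energy, between the separate, relaxed molecules of the two sides.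

Reaching the saddle point has its cost in the shapes of the two molecules. The electronic distortion energy of partner A at B3LYP-D3(BJ)/def2-SVP in the gas phase, 15.3 kcal/mol, is larger than that of partner B, 10.3 kcal/mol. The 15.3 kcal/mol of electronic energy to distort partner A, the 10.3 kcal/mol of electronic energy to distort partner B and the electronic interaction energy of -20.3 kcal/mol between them add up to the barrier of 5.3 kcal/mol in electronic energy above the separated molecules at B3LYP-D3(BJ)/def2-SVP in the gas phase.

A continuum medium changes the picture of the climb as well. At B3LYP-D3(BJ)/def2-SVP, in electronic energy, the SMD (solvation model based on density) continuum model of acetonitrile in place of the gas phase raises the barrier, counted from the separated molecules, by 3.6 kcal/mol. At B3LYP-D3(BJ)/def2-SVP, in electronic energy, the SMD (solvation model based on density) continuum model of toluene in place of the gas phase raises the barrier, counted from the separated molecules, by 3.3 kcal/mol.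

The height of the barrier in the gas phase remains. Level after level on the same structures (the saddle point and the minima on both sides, from B3LYP-D3(BJ)/def2-SVP), the barrier in electronic energy above the separated molecules in the gas phase reads 5.3 kcal/mol at B3LYP-D3(BJ)/def2-SVP, 5.4 kcal/mol at B3LYP-D3(BJ)/6-31G(d), 9.5 kcal/mol at M06-2X/6-311+G(d,p), 11.6 kcal/mol at M06-2X/def2-TZVP and 9.1 kcal/mol at ωB97M-V/def2-TZVP. The blind forecast of 11.0 kcal/mol for the barrier in electronic energy above the separated molecules at ωB97M-V/def2-TZVP//B3LYP-D3(BJ)/def2-SVP in the gas phase lies 1.9 kcal/mol over the calculated value and counts as a hit.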